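The forecaster thought of the driving force on seeing these structures. I write them down before anything else: `CC[C@H:5]([CH:9]=[CH2:7])[N+:1](C)(C)[O-:4]>>CC/[CH:5]=[CH:9]\[CH2:7][O:4][N:1](C)C`. As drawn, from left to right, this step is a [2,3]-Meisenheimer rearrangement of an allylic amine oxide.

I read the drawing slowly. C5 carries an ethyl group, a hydrogen, the alkene carbon C9 and N1. N1 carries two methyl groups and O4, with a formal plus on N1 and a formal minus on O4. C7 is the methylene end of the alkene. Now I read across the arrow and fix the bonds. C5-N1 breaks. C7-O4 forms. C7-C9 drops to a single bond. C9-C5 rises to a double bond.

Back to the forecaster. The forecaster reasoned that the charged nitrogen-oxygen unit would end as a neutral linkage. It reasoned that a monosubstituted alkene would end as a disubstituted one. The forecaster concluded that the step should run strongly downhill. The forecaster thought the ethyl group on C5 would weaken the breaking bond C5-N1. It expected that weakening to ease the barrier, and it guessed a figure for the climb. The forecaster pictured the two changing bonds as balanced at the saddle point. It guessed a length for each, with C7-O4 the shorter of the two. The forecaster concluded that the transition state would be central.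

I turn to the calculation now, and I take the geometry before any energy. The optimised saddle point has a single imaginary frequency of 173i cm-1. Of the stretching of the two forming and breaking bonds in the imaginary mode, C7-O4 makes up 64%.

Now the bond that breaks. I begin in the reactant, with a C5-N1 distance of 1.57 Å at the reactant end of the path. At the saddle point I have a C5-N1 distance of 2.21 Å at the transition state. The forecast of 2.15 Å for C5-N1 proved 0.06 Å too short, which counts as a hit.

I commit to that and cross to the bond that forms. The saddle point has a C7-O4 distance of 2.24 Å. The forecast of 2.05 Å for C7-O4 proved 0.19 Å too short. I go on to the end of the path, where this bond settles at a C7-O4 distance of 1.43 Å at the product end of the path.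

How far has each bond come? I need the scheme for that. Charges are IAO charges and bond orders are Wiberg bond orders in the IAO basis, at B3LYP-D3(BJ)/def2-SVP. I look at oxygen. The reactant has -0.71 e on O4 at the reactant end of the path, and the saddle point has -0.47 e on O4 at the transition state. Nitrogen comes next, with 0.28 e on N1 at the reactant end of the path and then 0.16 e on N1 at the transition state.

I move to the bonds themselves. The two that form and break stand at a C7-O4 bond order of 0.28 and a C5-N1 bond order of 0.33. The carbon chain has a C9-C5 bond order of 1.37 and a C7-C9 bond order of 1.58. On the forming side, C7-O4 has covered 28% of the way to its product bond order. On the breaking side, C5-N1 has covered 61% of the way to its product bond order. I compare the two: C5-N1 is further along than C7-O4 at the transition state. I want one figure for the pair. The two forming and breaking bonds have made 45% of their change in bond order on average at the transition state. Now the character of the saddle point. The blind forecast that the transition state would be central holds: this is a central transition state.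

Energies come last. What follows is electronic energy at ωB97M-V/def2-TZVP on geometries from B3LYP-D3(BJ)/def2-SVP in the gas phase, with each barrier counted from the minimum at the reactant end of the path, wherever nothing else is named. I take the whole step at once, and it ends with a reaction energy that comes to -15.0 kcal/mol between the minima at the two ends of the path, in electronic energy at ωB97M-V/def2-TZVP//B3LYP-D3(BJ)/def2-SVP in the gas phase.

Two continuum media come next. The barrier, counted from the reactant at its lowest located minimum, rises by 1.2 kcal/mol on the way from the gas phase into the SMD (solvation model based on density) continuum model of toluene, at B3LYP-D3(BJ)/def2-SVP, in electronic energy. The barrier, counted from the reactant at its lowest located minimum, rises by 3.2 kcal/mol on the way from the gas phase into the SMD (solvation model based on density) continuum model of acetonitrile, at B3LYP-D3(BJ)/def2-SVP, in electronic energy.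

I return to the gas phase for the height of the climb. Level after level on the same structures (the saddle point and the minima on both sides, from B3LYP-D3(BJ)/def2-SVP), the barrier in electronic energy above the minimum at the reactant end of the path in the gas phase reads 11.2 kcal/mol at B3LYP-D3(BJ)/def2-SVP, 12.8 kcal/mol at B3LYP-D3(BJ)/6-31G(d), 16.2 kcal/mol at PBE0-D3(BJ)/def2-TZVP, 17.7 kcal/mol at ωB97X-D/def2-SVP and 21.8 kcal/mol at ωB97M-V/def2-TZVP. The blind forecast of 23.0 kcal/mol for the barrier in electronic energy above the minimum at the reactant end of the path at ωB97M-V/def2-TZVP//B3LYP-D3(BJ)/def2-SVP in the gas phase proved 1.2 kcal/mol too high, which counts as a hit.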